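`[CH:4]#[N+:5][NH-:9].C[C@H](C(F)(F)F)[CH:3]=[O:8]`

The ring of atoms in which the bonds change at the saddle point has five members, C4, N5, N9, C3 and O8, and the reaction as drawn carries these labels: `[CH:4]#[N+:5][NH-:9].C[C@H](C(F)(F)F)[CH:3]=[O:8]>>C[C@H](C(F)(F)F)[C@@H:3]1[NH:9][N:5]=[CH:4][O:8]1`. As drawn, from left to right, this step is a 1,3-dipolar cycloaddition of a nitrile imine to a carbonyl group. The nitrile imine `[CH:4]#[N+:5][NH-:9]` is a chain of three heavy atoms. C4, at one end, carries one hydrogen and is joined to N5 by a triple bond. N5, in the middle, bears a positive formal charge and no hydrogen. N9, at the other end, bears a negative formal charge and one hydrogen. These two hydrogens are the only substituents of the chain, so neither C4 nor N9 carries a carbon group. The aldehyde `C[C@H](C(F)(F)F)[CH:3]=[O:8]` brings the carbonyl group C3=O8. C3 carries one hydrogen, and O8 has C3 as its sole neighbour. Next to C3 stands a stereocentre that bears a methyl group, a trifluoromethyl group and a hydrogen. The carbon of the trifluoromethyl group is thus two bonds away from C3.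

Two bonds form between the partners. C4-O8 forms between the carbon end of the nitrile imine and the carbonyl oxygen. N9-C3 forms between the nitrogen end and the carbonyl carbon. The carbonyl group therefore adds across the chain with its oxygen on C4 and its carbon on N9. O8-C3 drops to a single bond. C4-N5 is drawn as a triple bond in the nitrile imine and as a double bond in the product `C[C@H](C(F)(F)F)[C@@H:3]1[NH:9][N:5]=[CH:4][O:8]1`. The product has a ring of five atoms, running C3, N9, N5, C4, O8 and back to C3, and it is drawn with no formal charges. In this ring, C3 carries O8, N9, a hydrogen and the side chain, and it is drawn with a defined configuration. C4 keeps its hydrogen and N9 keeps its hydrogen. The neighbouring stereocentre keeps its methyl group and its trifluoromethyl group, and no bond of the side chain appears among those that change. Energies are electronic, at B3LYP-D3(BJ)/def2-SVP in the gas phase, counted from the complex of the two partners; how far a bond has come means the share made of its change in Wiberg bond order between the path's two ends. This step's barrier is 9.4 kcal/mol and its reaction energy -46.5 kcal/mol. The saddle point in numbers: C4-O8 2.10 Å (bond order 0.25) and N9-C3 2.15 Å (bond order 0.33). 28%: so far, on the mean, the two forming bonds have come at the saddle point; over 54 steps of the class, computed alike, the median is 26%, and the middle eight tenths run from 25% to 29%: this step lies at the upper edge of that span, within a point of its end. Halved at the median of their reaction energies, -42.9 kcal/mol, these steps show a median of 26% at the saddle points of the more downhill half and of 27% in the other half: within a point of each other: in this class the two halves do not part; this step is of the more downhill half. Beside two other classes computed alike, from the most downhill on, each with its median reaction energy and the median of how far the bonds have come at its saddle points: this step's class, 54 steps: -42.9 kcal/mol, 26%; a four-electron ring opening of a 2H-oxete, 216 steps: -27.6 kcal/mol, 48%; a four-centre beta-elimination of a 2-substituted ethylsilane, 81 steps: -6.6 kcal/mol, 54%. A next step of this step's class has 3 points to allow for around the class's median: eight of ten or more of its steps keep within that.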